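Which bonds must be made and broken in `C/[N:3]=[C:2](\c1ccc(C(F)(F)F)cc1)[O:6][C:5](C)=O>>C[N:3]([C:2](c1ccc(C(F)(F)F)cc1)=[O:6])[C:5](C)=O`, and what stands at the reacting atoms on each side?

As drawn, from left to right, this step is a Mumm rearrangement.

The bond to be made is N3-C5, and the bond to be broken is O6-C5. C5 passes from O6 to N3, taking its methyl group and its carbonyl oxygen with it. The two sides are isomers, and both are neutral as drawn.

On the left stands a molecule built around C2. C2 carries a benzene ring, which has a trifluoromethyl group in the para position, and C2 also has a double bond to N3 and a single bond to O6. N3 has two partners, C2 and a methyl group. O6 links C2 to C5, and C5 is the carbonyl carbon of an acetyl group. The reacting atoms form a chain that runs N3, C2, O6, C5, with N3 and C5 at its two ends.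

On the right stands an imide. N3 has three partners, each held by a single bond: its methyl group, C2 and C5. It lies between two carbonyl groups, the acetyl group at C5 and the para-trifluoromethylbenzoyl group at C2. C2-O6 rises to a double bond, and C2-N3 drops to a single bond. O6, which had two partners on the left, has C2 as its one partner and is a carbonyl oxygen.

The two levels differ in how the energy is computed, not in the structures: the geometries are those of B3LYP-D3(BJ)/def2-SVP; reaction energies are differences between the reactant and the product, each at its lowest located minimum; the energies are electronic, in the gas phase. At B3LYP-D3(BJ)/def2-SVP this step's reaction energy is -18.4 kcal/mol; at B3LYP-D3(BJ)/def2-TZVP it is -16.0 kcal/mol: the reaction energy shifts by +2.4 kcal/mol. For this class (147 counted steps), the same change of level shifts the reaction energy by +2.1 kcal/mol in the median, by +1.2 kcal/mol to +2.8 kcal/mol in eight of ten; among those counted, this step lies inside that span. As to a further step of the class, the reaction energy at B3LYP-D3(BJ)/def2-TZVP is estimated as the one at B3LYP-D3(BJ)/def2-SVP plus 2.1 kcal/mol, with a margin of 0.9 kcal/mol (how far that span reaches from its median); the margin tells how well the one level can stand in for the other in this class, not how accurate either is. Applied to this step, the rule turns -18.4 kcal/mol into -16.3 kcal/mol (plus 2.1 kcal/mol), where B3LYP-D3(BJ)/def2-TZVP gives -16.0 kcal/mol; the difference, 0.3 kcal/mol, is inside the margin.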